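`CO[C:8]1=[CH:6][CH:3]=[CH:4]C1.N#C[C:2]#[CH:5]>>CO[C@@:8]12C[C@@H:4]([CH:3]=[CH:6]1)[CH:5]=[C:2]2C#N`

`C[C:8]1=[CH:6][CH:3]=[CH:4]C1.N#C[C:2]#[CH:5]>>C[C@:8]12C[C@H:4]([CH:3]=[CH:6]1)[CH:5]=[C:2]2C#N`

Each of the two reactions drawn here, read from left to right, is a Diels-Alder reaction with an alkyne as the dienophile.

Both the methoxy member and the methyl member use the same dienophile, cyanoacetylene, whose C2-C5 triple bond carries a cyano group on C2 and a hydrogen atom on C5. Both also use a cyclopentadiene ring of five carbon atoms, with the double bonds C8-C6 and C3-C4 joined through C6-C3 and a methylene carbon closing the ring between C4 and C8. Two bonds form, C8-C2 and C4-C5, linking the diene ends C8 and C4 to the two alkyne carbons. No bond breaks. In the same step, C8-C6 and C3-C4 each drop to a single bond, C6-C3 rises to a double bond, and C2-C5 becomes a double bond. The one group that is changed stands on C8, an atom that gains a bond: a methoxy group, bound through its oxygen atom, in the methoxy member, and a methyl group in the methyl member. The products are substituted norbornadienes: C8 and C4 are bridgeheads spanned by the methylene carbon, C6-C3 and C2-C5 are the double bonds, and the cyano group on C2 stands next to C8.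

A gap is called only where it is larger than 1.0 kcal/mol; the two barriers have the same kind of zero: the separated molecules; every barrier below is computed at B3LYP-D3(BJ)/def2-SVP in the gas phase; one set of geometries, from B3LYP-D3(BJ)/def2-SVP, serves both kinds of energy, and the harmonic frequencies come from there too; 298.15 K and 1 atm, ideal gas, are the conditions of the free energies; two freely moving molecules have become one body at the saddle point, which trades translation and rotation for vibration, and the free energy counts this trade where the electronic energy does not. In electronic energy the barrier is 5.5 kcal/mol for the methoxy member and 7.1 kcal/mol for the methyl member; the methoxy member's is the lower by 1.6 kcal/mol. The methoxy member's barrier stands at 17.9 kcal/mol and the methyl member's at 19.7 kcal/mol in free energy; the methoxy member's is the lower by 1.8 kcal/mol. Going from electronic energy to free energy, the barrier of the methoxy member moves by +12.4 kcal/mol, that of the methyl member by +12.6 kcal/mol; taken as the methyl member's barrier less the methoxy member's, the gap is +1.6 kcal/mol in electronic energy and +1.8 kcal/mol in free energy, a move of 0.2 kcal/mol. Taking the counted pairs of the class together, 97 pairs of 133 reactions, a barrier's move has a median size of 12.4 kcal/mol, a gap's move one of 0.3 kcal/mol, and eight of ten gaps move by no more than 0.7 kcal/mol; the order that is called in electronic energy, in 62 pairs, stands in free energy in 57, is turned round in none and is too close to call in 5; this pair is one of those counted. Turning to a further pair of the class, the gap in free energy is estimated as the gap in electronic energy, plus or minus 0.7 kcal/mol in eight cases of ten; a single barrier is another matter: its median move, 12.4 kcal/mol, is at least twice the gap's, 0.3 kcal/mol; how true the harmonic treatment is lies outside these numbers. For this pair the gap's move is 0.2 kcal/mol: within the 0.7 kcal/mol that covers eight cases of ten; and the order stands: the lower barrier is the methoxy member's in electronic energy and in free energy.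

How often such an estimate holds was counted on some computed cases of the class; for further cases it may hold less often.

Outside that comparison, on the same geometries, the more reliable ωB97M-V/def2-TZVP gives electronic barriers of 13.3 kcal/mol for the methoxy member and 15.7 kcal/mol for the methyl member.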